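Look at the reaction as drawn, and start with what sits on and next to the reacting atoms: `N[C:4](O)=[O:1].C=[CH:5][OH:2]>>C=[CH:5][O:1][C:4](N)(O)[OH:2]`. The steps classed with this one are steps that start from two molecules, taken from a public data set and computed anew; they share one pattern of bonds with it: two carbon-oxygen bonds form, a carbon-oxygen bond breaks and a carbon-oxygen double bond becomes a single bond. The class takes in which changing bonds share an atom and leaves out all else in a structure; in size the members go up to 10 non-hydrogen atoms.

Take the left-hand molecule, carbamic acid. What does C4 carry? You see an amino group, a hydroxyl group and a double bond to O1, the carbonyl oxygen. Now take the right-hand molecule, vinyl alcohol. What sits on C5? It bears one hydrogen, a double bond to a methylene end, and the hydroxyl oxygen O2, which carries its own hydrogen.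

Which atoms take part? Read the labels and you find four of them: C4 and O1 from the acid, C5 and O2 from the alcohol. The bond C5-O2 breaks, and the new bond C4-O2 forms. On the other side of the pair, the new bond O1-C5 forms, and C4-O1 drops to a single bond. At the saddle point, these reacting atoms form a ring of four atoms.

What is new in the product? C5 now bears O1, which links the vinyl group to C4. C4 bears three oxygens and the amino group, each through a single bond.

On geometries from B3LYP-D3(BJ)/def2-SVP throughout: electronic energies in the gas phase, with barriers from the separated molecules. 72.8 kcal/mol at B3LYP-D3(BJ)/def2-SVP, 73.3 kcal/mol at ωB97M-V/def2-TZVP: this step's barrier moves by +0.5 kcal/mol between the two. In its class, 102 steps computed alike, the same change comes to +2.9 kcal/mol in the median and to between +1.4 kcal/mol and +4.6 kcal/mol in eight of ten: this step lies under the lower end of that span. To estimate the barrier at ωB97M-V/def2-TZVP of a next step computed alike, take its barrier at B3LYP-D3(BJ)/def2-SVP, add the median of the class and keep 1.7 kcal/mol as allowance; eight of ten or more of the counted steps lay inside. This step itself: 72.8 kcal/mol at B3LYP-D3(BJ)/def2-SVP against 73.3 kcal/mol at ωB97M-V/def2-TZVP, 0.5 kcal/mol apart; with the median added 75.7 kcal/mol, 2.4 kcal/mol apart: outside the allowance; on this step the median added makes the miss larger, not smaller. This step belongs to the 102 steps counted.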